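What bonds change when this silylated amide rearranges, and how high is the barrier for that step?

Let us read the structures slowly, group by group: `C[C:6](=[O:8])[N:9](c1ccncc1)[Si:2](C)(C)C>>C/[C:6]([O:8][Si:2](C)(C)C)=[N:9]\c1ccncc1`. On the left, C6 carries a methyl group, a double bond to O8 and a single bond to N9. O8 has C6 as its one neighbour. N9 has three neighbours: C6, Si2 and a carbon of a ring. Si2 carries three methyl groups besides N9, so a trimethylsilyl group sits on the amide nitrogen. The ring has six ring atoms, one of them a nitrogen, and that nitrogen stands opposite the point of attachment. It bears no label, and none of its bonds changes.

Now the right side of the arrow. The same atoms are there in a new arrangement: Si2 sits on O8, and N9 keeps C6 and the ring carbon as its two neighbours. The methyl group stays on C6, the three methyl groups stay on Si2, and the ring stays on N9. Neither side bears a formal charge, and each side is a single molecule of the same composition, so nothing comes in and nothing leaves.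

Let us count the changes. One bond forms and one breaks, both at Si2: Si2-O8 forms and Si2-N9 breaks. O8 and N9 are both bonded to C6, so the silicon shifts between two atoms that share one carbon as a neighbour. The carbon framework answers in the same step: N9-C6 rises to a double bond, and C6-O8 drops to a single bond.

That settles the bonds, and the height of the saddle point between the two ends comes next. Each number in a solvent rests on single points at the gas-phase geometries, in electronic energy at B3LYP-D3(BJ)/def2-SVP, and is set against the gas phase; the barrier is counted from the minimum at the reactant end of the path; up to 0.5 kcal/mol counts as about the same. The calculation gives this silyl shift a barrier of 16.7 kcal/mol in the gas phase. For acetonitrile, the conductor-like model raises the barrier by 0.7 kcal/mol; SMD lowers it by 0.1 kcal/mol: the second counts as about the same as in the gas phase. For toluene, the conductor-like model raises the barrier by 0.3 kcal/mol; SMD lowers it by 0.1 kcal/mol: both count as about the same as in the gas phase. Between the two solvents in the conductor-like model the barrier differs by 0.4 kcal/mol, which counts as about the same. The charges are IAO charges. The labelled atoms are C6, the carbon bearing the methyl group, O8, the oxygen on that carbon, N9, the nitrogen bearing the ring, and Si2, the silicon of the trimethylsilyl group; at them Si2-O8 forms, Si2-N9 breaks, N9-C6 rises to a double bond and C6-O8 drops to a single bond. Signs aside, the labelled atoms bear about as much charge at the transition state as at the reactant end of the path. Of every 100 steps computed alike whose labelled atoms bear about as much charge, signs aside, at the transition state, acetonitrile in the conductor-like model lowers the barrier in 51, leaves it about the same in 33 and raises it in 16: this step is one of the 16 with the higher barrier; in SMD acetonitrile leaves this step's barrier about the same.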